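Which bonds change in this step, and what do I allow for on the barrier of a next step of its class?

Start from the reaction as drawn: `N[N:4]=[CH2:3].C=[CH:1][C:2](=O)CO>>C=[CH:1][N:4](N)[CH2:3][C:2](=O)CO`. The steps classed with this one are steps that start from two molecules, taken from a public data set and computed anew; they share one pattern of bonds with it: a carbon-carbon bond forms, a carbon-nitrogen bond forms, a carbon-carbon bond breaks and a carbon-nitrogen double bond becomes a single bond. Membership goes by the changing bonds and by which of them share an atom, not by what else the molecules bear; the largest member has 10 non-hydrogen atoms.

Now to what sits on the reacting atoms. One molecule, `[CH2:3]=[N:4]N`, is the hydrazone of formaldehyde. Its C3 is a methylene end, double-bonded to N4, and N4 also carries an amino group. The other, `C=[CH:1][C:2](=O)CO`, is a vinyl ketone with a hydroxymethyl group on the carbonyl carbon. That carbonyl carbon is C2, and it bears the oxygen, the hydroxymethyl group and C1. C1 is the inner carbon of the vinyl group, with one hydrogen and the terminal methylene on it.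

In this step C3-C2 forms and N4-C1 forms, while C2-C1 breaks and C3-N4 drops to a single bond. At the saddle point, C1, C2, C3 and N4 form a ring of four atoms. The product, `C=[CH:1][N:4](N)[CH2:3][C:2](=O)CO`, is open-chain: N4 now bears the vinyl group through C1, the amino group and C3, and C3 is a methylene linking N4 to C2.

Counted from the separated molecules: electronic energies, gas phase, geometries from B3LYP-D3(BJ)/def2-SVP throughout. The barrier of this step: 71.8 kcal/mol at M06-2X/def2-TZVP; 72.3 kcal/mol at ωB97M-V/def2-TZVP; the move, +0.5 kcal/mol. The 44 steps of its class computed alike show +0.6 kcal/mol in the median for that change, eight of ten between -0.8 kcal/mol and +1.2 kcal/mol: this step lies inside that span. Here the allowance outweighs the class's median move, +0.6 kcal/mol; for a next step computed alike expect the barrier at ωB97M-V/def2-TZVP within 1.4 kcal/mol of its barrier at M06-2X/def2-TZVP plus the class's median: of the steps counted, eight of ten or more bear that out. Taken as it is, this step's barrier at M06-2X/def2-TZVP misses the one at ωB97M-V/def2-TZVP by 0.5 kcal/mol; the sum with the median, 72.4 kcal/mol, is 0.1 kcal/mol off, within the allowance. This step belongs to the 44 steps counted.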